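`C=C[N:9]=[N+:4]=[N-:6].CC(=O)OCC[C:8]#[CH:1]>>C=C[n:9]1[n:4][n:6][c:8](CCOC(C)=O)[cH:1]1`

`C=C[N:9]=[N+:4]=[N-:6].CCCC[C:8]#[CH:1]>>C=C[n:9]1[n:4][n:6][c:8](CCCC)[cH:1]1`

The pair shown is made of two reactions of a single class: from left to right as drawn, a 1,3-dipolar cycloaddition of an azide to an alkyne each time.

The left-hand side of the acetoxymethyl member and of the propyl member holds the same azide, with a vinyl group on N9 and the nitrogens N9, N4 and N6 in an open chain. Beside it stands a terminal alkyne in each member, with a hydrogen on C1 and a carbon chain on C8. The right-hand side of each member is one molecule with a five-membered triazole ring. That ring has two bonds that the left-hand side lacks: N9-C1 and N6-C8. The triple bond between C1 and C8 is gone, and C1-C8 is now a ring bond. The formal charges on N4 and N6 are gone as well, and N4-N6 is also a ring bond. The one group that changes is an acetoxymethyl group in the acetoxymethyl member and a propyl group in the propyl member. On the left-hand side, a methylene links this group to the alkyne carbon C8. On the right-hand side, the same methylene links it to the ring carbon C8. The group therefore stands one methylene away from C8, an atom whose bonds change.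

What is compared throughout is the reaction energy at B3LYP-D3(BJ)/def2-SVP in the gas phase; reaction energies are ranked with their signs, the more negative being the lower, and not ranked at 1.0 kcal/mol or less apart; one definition serves both members: right-hand side less left-hand side, taken between the separate, relaxed molecules of the two sides; structures are not part of the comparison: reactants and products are those of B3LYP-D3(BJ)/def2-SVP, and so are the harmonic frequencies; in the free energies the temperature is 298.15 K and each molecule is an ideal gas at 1 atm; both reactions join two molecules into one; the entropy lost with the free motion of two molecules enters only the free energy, with a plus sign.

In electronic energy the acetoxymethyl member shows a reaction energy of -73.3 kcal/mol, the propyl member one of -71.7 kcal/mol; the acetoxymethyl member's reaction energy is the lower of the two, by 1.6 kcal/mol.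

For the reaction energy in free energy the calculation returns -54.5 kcal/mol for the acetoxymethyl member and -54.2 kcal/mol for the propyl member; the two differ by 0.3 kcal/mol: too close to call.

Run the propyl member's reaction forwards and the acetoxymethyl member's backwards, on paper: the energy of that exchange is the propyl member's reaction energy less the acetoxymethyl member's.

Between electronic energy and free energy the shifts in reaction energy are +18.8 kcal/mol for the acetoxymethyl member, +17.5 kcal/mol for the propyl member; that takes the difference from +1.6 kcal/mol to +0.3 kcal/mol: a change of 1.3 kcal/mol.

Within the class (420 counted pairs from 327 reactions), this change of the kind of energy shifts a reaction energy by 18.2 kcal/mol and the difference within a pair by 0.4 kcal/mol, median sizes; in eight pairs out of ten the difference changes by at most 0.8 kcal/mol; for the 264 pairs that can be ranked in electronic energy, the ranking in free energy is the same in 225, reversed in none and too close to call in 39; this pair was itself counted.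

For one more pair from the class, the difference in electronic energy serves as the estimate in free energy, to within 0.8 kcal/mol eight times out of ten; the ranking is kept in 225 of 264 ranked pairs; one reaction energy alone shifts by 18.2 kcal/mol in the median, at least double the 0.4 kcal/mol of a difference; the counts compare one setting with the other and give no verdict on the harmonic treatment.

The rule, applied to this pair, misses by 1.3 kcal/mol, outside the 0.8 kcal/mol allowed; and a ranking is possible in electronic energy (the acetoxymethyl member lower) but not in free energy.

How often such an estimate holds was counted on some computed cases of the class; for further cases it may hold less often.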